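The bond to be broken in `C[C@:6]1(c2ccc(F)cc2)[CH:1]=[CH:8][O:7]1>>C/[C:6](c1ccc(F)cc1)=[CH:1]/[CH:8]=[O:7]` is O7-C6. No bond is made between atoms that were apart; what is made here is a second bond between atoms already joined. O7-C8 rises to a double bond. C1-C6 rises to a double bond. C8-C1 drops to a single bond.

The reactant holds a four-membered ring. Its atoms are O7, C6, C1 and C8, linked in that sequence, with C8 joined back to O7. C6 carries a methyl group and a fluorophenyl group, and C1 and C8 each carry one hydrogen. On the right of the arrow the ring is gone. An open chain runs from C6 through C1 and C8 to O7, with a double bond between C6 and C1 and another between C8 and O7. C6 keeps its methyl group and its fluorophenyl group, and C8 keeps its hydrogen and now ends the chain as a carbonyl carbon. As drawn, from left to right, this step is a four-electron ring opening of a 2H-oxete.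

What happens to O7-C6 along the path, the one bond that breaks? Following it takes a scale for the energy and a measure for the bond. Barriers are counted from the minimum at the reactant end of the path; unless something else is named they are given in electronic energy, in the gas phase, at B3LYP-D3(BJ)/def2-SVP. For the bond, by bond order is meant the Wiberg bond order in the IAO basis. In the calculation, 5% into the stretch of the path in which the bonds change, the electronic energy at B3LYP-D3(BJ)/def2-SVP in the gas phase stands at 5.6 kcal/mol above the minimum at the reactant end of the path; O7-C6 is 1.55 Å long (bond order 0.83).

The bond between O7 and C6 starts as a ring bond, and on the right of the arrow these two atoms are apart. Where on the path does it reach the midpoint of that change? O7-C6 is half changed at 62% of the stretch of the path in which the bonds change.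

The next thing to find is the highest point of the energy along this stretch. Where does the transition state lie? The transition state comes at 70% of that stretch. Judged by how far the bond changes have come, the transition state is late.

Does the path pass through one stage or through several? The path has a single stage.

What remains to look at is the molecule at the saddle point: the length of O7-C6 there, its bond order and the energy. On the computed path, 70% into the stretch of the path in which the bonds change, the electronic energy at B3LYP-D3(BJ)/def2-SVP in the gas phase stands at 21.0 kcal/mol above the minimum at the reactant end of the path; O7-C6 is 2.09 Å long (bond order 0.39). The point at 70% of that stretch is not the path's end: its energy stands 47.6 kcal/mol above the minimum at the product end of the path. The step comes out with a reaction energy of -26.6 kcal/mol in electronic energy between the minima at the two ends of the path at B3LYP-D3(BJ)/def2-SVP in the gas phase.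

How high is the climb from the reactant? The calculation finds a barrier in electronic energy above the minimum at the reactant end of the path at B3LYP-D3(BJ)/def2-SVP in the gas phase that comes to 21.0 kcal/mol. Beside it stands a barrier in electronic energy above the minimum at the reactant end of the path at ωB97M-V/def2-TZVP//B3LYP-D3(BJ)/def2-SVP in the gas phase that comes to 25.7 kcal/mol.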